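In `[H]/[N:9]=[C:1](/C)[CH2:5][CH:3](O)[NH2:2]` the carbon C1 carries a methyl group, is doubly bonded to the imine nitrogen N9 and is singly bonded to the methylene carbon C5. C5 is joined in turn to C3, which bears a hydroxyl group and the amino nitrogen N2. One of the hydrogens on N2 is H2. Counted along the chain, N9, C1, C5, C3, N2 and H2 follow one another, so a hydrogen on the amino group is five bonds away from the imine nitrogen at the other end.

The products are `[H]/[N:2]=[CH:3]\O` and `C[C:1]([NH2:9])=[CH2:5]`. Comparing them with the starting molecule shows what must happen. H2 leaves the amino nitrogen as N2-H2 breaks, and it arrives at the imine nitrogen as N9-H2 forms. The chain is cut where C3-C5 breaks. Within the first fragment C3-N2 rises to a double bond. Within the second fragment C5-C1 rises to a double bond, while C1-N9 drops to a single bond. At the saddle point the reacting atoms form a ring of six atoms, made up of the six atoms named above.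

The saddle point and the minima on both sides of it were optimised at B3LYP-D3(BJ)/def2-SVP; every other level enters as a single point on these geometries. Two questions are open. How high is the barrier for this fragmentation? How much does that number move when the level is changed while the structures stay as they are?

A convention comes before the energies: unless something else is named, an energy here is an electronic energy at B3LYP-D3(BJ)/def2-SVP in the gas phase, and a barrier is counted from the minimum at the reactant end of the path. For the geometry's own level the calculation gives a barrier of 42.7 kcal/mol in electronic energy above the minimum at the reactant end of the path at B3LYP-D3(BJ)/def2-SVP in the gas phase. The same functional with its dispersion term left out gives a barrier of 43.8 kcal/mol in electronic energy above the minimum at the reactant end of the path at B3LYP/def2-SVP//B3LYP-D3(BJ)/def2-SVP in the gas phase. With the next functional and the triple-zeta basis set the calculation gives a barrier of 49.7 kcal/mol in electronic energy above the minimum at the reactant end of the path at M06-2X/def2-TZVP//B3LYP-D3(BJ)/def2-SVP in the gas phase. The remaining functional, with that same basis set, gives a barrier of 51.5 kcal/mol in electronic energy above the minimum at the reactant end of the path at ωB97M-V/def2-TZVP//B3LYP-D3(BJ)/def2-SVP in the gas phase.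

The reaction energies are taken in the same order of levels. The geometry's own level gives a reaction energy of 8.5 kcal/mol in electronic energy between the minima at the two ends of the path at B3LYP-D3(BJ)/def2-SVP in the gas phase. Next comes a reaction energy of 6.7 kcal/mol in electronic energy between the minima at the two ends of the path at B3LYP/def2-SVP//B3LYP-D3(BJ)/def2-SVP in the gas phase. The two triple-zeta levels give a reaction energy of 11.7 kcal/mol in electronic energy between the minima at the two ends of the path at M06-2X/def2-TZVP//B3LYP-D3(BJ)/def2-SVP in the gas phase and a reaction energy of 12.0 kcal/mol in electronic energy between the minima at the two ends of the path at ωB97M-V/def2-TZVP//B3LYP-D3(BJ)/def2-SVP in the gas phase.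

The shifts of the barrier against the geometry's own level remain. As for the dispersion term, at B3LYP-D3(BJ)/def2-SVP, in electronic energy, the D3(BJ) dispersion term lowers the barrier, counted from the minimum at the reactant end of the path, by 1.1 kcal/mol. Going from B3LYP-D3(BJ)/def2-SVP to M06-2X/def2-TZVP//B3LYP-D3(BJ)/def2-SVP, in electronic energy in the gas phase, raises the barrier, counted from the minimum at the reactant end of the path, by 7.1 kcal/mol. Going from B3LYP-D3(BJ)/def2-SVP to ωB97M-V/def2-TZVP//B3LYP-D3(BJ)/def2-SVP, in electronic energy in the gas phase, raises the barrier, counted from the minimum at the reactant end of the path, by 8.8 kcal/mol.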